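How high is the barrier of the step below, and how does the quoted number change with its starting point, the level of theory and the medium? The step as drawn is `C[Si](C)(C)C[C@H:1]1[CH2:8][CH2:4][C:2]1=O>>C[Si](C)(C)C[CH:1]=[C:2]=O.[CH2:8]=[CH2:4]`. C1 carries the trimethylsilylmethyl group, C2 is the carbonyl carbon and sits next to C1 in the ring, and C8 and C4 are unsubstituted methylene carbons. The chain around the ring runs C1, C8, C4, C2 and back to C1. The ring of the reactant has four atoms. On the way to the products, C1-C8 and C4-C2 break. C1-C2 rises to a double bond, and C8-C4 rises to a double bond. The silicon-bearing group stays on C1 and the oxygen stays on C2. As drawn, from left to right, this step is a [2+2] cycloreversion of a cyclobutanone to a ketene and an alkene.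

Three things are open. From which point is the barrier counted? What happens to it when the same structures meet other levels? What happens to it in a continuum medium?

For the count, barriers are counted from the reactant at its lowest located minimum; unless something else is named they are given in electronic energy, in the gas phase, at ωB97M-V/def2-TZVP//B3LYP-D3(BJ)/def2-SVP. The calculation gives a 53.0 kcal/mol barrier in electronic energy above the reactant at its lowest located minimum at ωB97M-V/def2-TZVP//B3LYP-D3(BJ)/def2-SVP in the gas phase. The reactant is one molecule, so no pair of separated partners enters the count. The path from the saddle point ends on the reactant side at a minimum, and that minimum is a starting point of its own. Counted from it, the same saddle point has a 51.7 kcal/mol barrier in electronic energy above the minimum at the reactant end of the path at ωB97M-V/def2-TZVP//B3LYP-D3(BJ)/def2-SVP in the gas phase.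

Now the level of theory. Keeping the structures of the saddle point and of the minima on both sides as B3LYP-D3(BJ)/def2-SVP gave them, the barrier in electronic energy above the reactant at its lowest located minimum in the gas phase is 49.3 kcal/mol at B3LYP-D3(BJ)/def2-SVP, 55.0 kcal/mol at M06-2X/6-31G(d), 53.8 kcal/mol at ωB97X-D/6-311+G(d,p), 53.2 kcal/mol at ωB97X-D/def2-TZVP and 53.0 kcal/mol at ωB97M-V/def2-TZVP. Each level can also be set against the one that supplied the geometries. Set against B3LYP-D3(BJ)/def2-SVP, M06-2X/6-31G(d)//B3LYP-D3(BJ)/def2-SVP raises the barrier, counted from the reactant at its lowest located minimum, by 5.8 kcal/mol, both in electronic energy in the gas phase. Next, set against B3LYP-D3(BJ)/def2-SVP, ωB97X-D/6-311+G(d,p)//B3LYP-D3(BJ)/def2-SVP raises the barrier, counted from the reactant at its lowest located minimum, by 4.5 kcal/mol, both in electronic energy in the gas phase. Then, set against B3LYP-D3(BJ)/def2-SVP, ωB97X-D/def2-TZVP//B3LYP-D3(BJ)/def2-SVP raises the barrier, counted from the reactant at its lowest located minimum, by 4.0 kcal/mol, both in electronic energy in the gas phase.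

The medium comes last. Does a continuum change the count, and does the answer depend on the model and the solvent? Going from the gas phase to a conductor-like polarizable continuum model of acetonitrile at B3LYP-D3(BJ)/def2-SVP, in electronic energy, lowers the barrier, counted from the reactant at its lowest located minimum, by 2.8 kcal/mol. Beside it, going from the gas phase to the SMD (solvation model based on density) continuum model of acetonitrile at B3LYP-D3(BJ)/def2-SVP, in electronic energy, lowers the barrier, counted from the reactant at its lowest located minimum, by 1.7 kcal/mol. Next, going from the gas phase to a conductor-like polarizable continuum model of toluene at B3LYP-D3(BJ)/def2-SVP, in electronic energy, lowers the barrier, counted from the reactant at its lowest located minimum, by 1.5 kcal/mol. Last, going from the gas phase to the SMD (solvation model based on density) continuum model of toluene at B3LYP-D3(BJ)/def2-SVP, in electronic energy, moves the barrier, counted from the reactant at its lowest located minimum, by 0.4 kcal/mol, which counts as about the same.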